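The problem is set as follows. In `C[CH:2]=[C:3](O)O.N[NH:7][CH:8]=O>>C[C@H:2]([C:3](O)(O)[CH:8]=O)[NH:7]N` the alkene carbons C2 and C3 of `C[CH:2]=[C:3](O)O` add across the N7-C8 bond of `N[NH:7][CH:8]=O` to give one molecule, `C[C@@H:2]([NH:7]N)[C:3](O)(O)[CH:8]=O`. How high is the barrier, and which of the two new bonds, C3-C8 or C2-N7, has changed by the greater share at the transition state? Bond orders (Wiberg, IAO basis) and IAO charges are ours, at B3LYP-D3(BJ)/def2-SVP on the geometries of the RGD1 data set. The saddle point and the energies are that set's own: electronic energies at B3LYP-D3/TZVP in the gas phase, each side as the set optimised it, each molecule on its own. The set assigned the saddle point to this reaction with a trained classifier, and it reports no path followed from it at a DFT level.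

The solution begins with the drawn structures. C3-C8 forms and C2-N7 forms, while N7-C8 breaks, and C3-C2 drops to a single bond. The four reacting atoms make a ring of four atoms at the transition state. C3 carries the two hydroxyl groups and C2 the methyl group; C8 is the formyl carbon.

The forecaster reasoned that a four-membered arrangement of this kind should offer poor orbital overlap. It reasoned further that the hydroxyl groups should make C2 the nucleophilic carbon, so that the bonds as given would pair the atoms against their polarity. The forecaster concluded that the cleavage of the amide bond would receive scant polar assistance, and it expected a high barrier on that account. The forecaster pictured the formyl carbon sitting between N7 and C3, so that C3-C8 should be moderately advanced. The bond from N7 to C2 was expected to be the longer of the two new contacts.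

For the height of the saddle point the calculation gives a 48.6 kcal/mol barrier above the separate reactants. On the energy: the blind forecast of 78.0 kcal/mol for the barrier came out 29.4 kcal/mol too high. The two sides are separated by a reaction energy of -1.1 kcal/mol. The way back has a reverse barrier of 49.7 kcal/mol above the product.

The optimised saddle point shows C3-C8 at 1.78 Å and C2-N7 at 2.17 Å and N7-C8 at 1.53 Å at the transition state. The forecast of 2.00 Å for C3-C8 came out 0.22 Å too long. For the contact to nitrogen, the forecast of 2.20 Å for C2-N7 came out 0.03 Å too long, which counts as a hit. As to the shares of change, C3-C8 has made 63% of its change in bond order, and C2-N7 has made 31% of its change in bond order. The breaking bond completes the account: N7-C8 has made 33% of its change in bond order.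

Answer: a barrier of 48.6 kcal/mol above the separate reactants at B3LYP-D3/TZVP; C3-C8 further along than C2-N7 at the transition state.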